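`FC(F)(F)[C:7]#[N+:1][O-:3].COC(=O)[C:6](F)=[CH2:8]`

The bonds change in a ring of five atoms: O3, N1 and C7 from one partner, C6 and C8 from the other. The three-atom partner is `FC(F)(F)[C:7]#[N+:1][O-:3]`. In it C7 carries a trifluoromethyl group and is drawn with a triple bond to N1, and N1 carries O3 with a formal negative charge on the oxygen. The two-atom partner is `COC(=O)[C:6](F)=[CH2:8]`, an alkene whose C6 bears both a fluorine and a methyl ester group, while C8 is a plain methylene end.

The product is `COC(=O)[C@@:6]1(F)[C:7](C(F)(F)F)=[N:1][O:3][CH2:8]1`. Reading the two sides against each other, two bonds form. C7-C6 forms between the carbon with the trifluoromethyl group and the carbon with the fluorine and the ester. O3-C8 forms between the oxygen and the methylene end. Inside the partners, C7-N1 drops to a double bond, and C6-C8 drops to a single bond. C6 ends up with four different neighbours in the product, all of them carbon or fluorine. At the transition state the ester carbonyl group is s-cis to the reacting C6-C8 double bond.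

For somebody who wants to use this ring closure, the drawing leaves several things open. How high is the barrier? Where on the way from the partners to the ring does the transition state lie? And does the path run through one stage or through several?

Two conventions come before any number. On energies, unless something else is named, an energy here is an electronic energy at B3LYP-D3(BJ)/def2-SVP in the gas phase, and a barrier is counted from the complex of the two partners. On bonding, the bond orders are of Wiberg's kind, in the IAO basis.

Start at the reactant end and look at the two gaps that have to close, the carbon-carbon one and the oxygen-carbon one. In the calculation, at 1% of the stretch of the path in which the bonds change the electronic energy at B3LYP-D3(BJ)/def2-SVP in the gas phase is 8.4 kcal/mol above the complex of the two partners, with C7-C6 at 2.57 Å (bond order 0.05), O3-C8 at 2.56 Å (0.05).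

The next thing to look for is the top of the climb. The computed path has a barrier in electronic energy above the complex of the two partners at B3LYP-D3(BJ)/def2-SVP in the gas phase that comes to 15.9 kcal/mol. A single-point energy on the same geometry gives a barrier in electronic energy above the complex of the two partners at ωB97M-V/def2-TZVP//B3LYP-D3(BJ)/def2-SVP in the gas phase that comes to 18.2 kcal/mol. As for its place, the transition state comes at 35% of the stretch of the path in which the bonds change, and judged by how far the bond changes have come, the transition state is early.

What do the two gaps look like right at that top? There, at 35% of the stretch of the path in which the bonds change the electronic energy at B3LYP-D3(BJ)/def2-SVP in the gas phase is 15.9 kcal/mol above the complex of the two partners, with C7-C6 at 2.21 Å (bond order 0.28), O3-C8 at 2.25 Å (0.26).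

Beyond the top, each new bond has a midpoint of its own change to pass. For the carbon-carbon bond, C7-C6 is half changed at 49% of the stretch of the path in which the bonds change. For the oxygen-carbon bond, O3-C8 is half changed at 52% of that stretch. On the question of stages, along the path the bonds change in one stage.

What remains is the product end, where the five atoms are joined into the ring of the drawn product. The same two distances are the ones to check, along with the energy of the ring against the complex. At that end, at 98% of the stretch of the path in which the bonds change the electronic energy at B3LYP-D3(BJ)/def2-SVP in the gas phase is 28.2 kcal/mol below the complex of the two partners, with C7-C6 at 1.60 Å (bond order 0.91), O3-C8 at 1.60 Å (0.86).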